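Two bonds have to be made in `COC(=O)[N:5]=[N+:1]=[N-:8].c1cc(C[C:6]#[CH:4])co1>>COC(=O)[n:5]1[n:1][n:8][cH:4][c:6]1Cc1ccoc1`: N5-C6 and N8-C4. None is drawn as breaking. The step drawn here, read from left to right, is a 1,3-dipolar cycloaddition of an azide to an alkyne.

I start with who is who on the drawing. The azide `COC(=O)[N:5]=[N+:1]=[N-:8]` is a chain of three nitrogens: N5 carries the ester group, N1 sits in the middle and N8 is the free end. The alkyne `[CH:4]#[C:6]Cc1ccoc1` has its triple bond between C4 and C6. C4 is the end carbon and keeps its hydrogen; C6 carries the methylene group that links to the furan ring. Both new bonds run from an end of the azide chain to a carbon of the triple bond. The middle nitrogen N1 gets no new partner. In the product `COC(=O)[n:5]1[n:1][n:8][cH:4][c:6]1Cc1ccoc1` the ester nitrogen N5 is tied to C6, N8 is tied to C4, and N5, N1, N8, C4 and C6 close up into a ring of five atoms. So the ester group and the methylene group end up on neighbouring ring atoms, and the furan ring comes through untouched. C6-C4 is a triple bond in the alkyne and a ring bond in the product, and N5-N1 and N1-N8 are ring bonds there too.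

Two conventions hold for every number from here on. Read every energy as electronic energy at B3LYP-D3(BJ)/def2-SVP in the gas phase unless the sentence names something else, and every barrier as measured from the complex of the two partners. The bond orders are of Wiberg's kind, in the IAO basis.

The drawing alone leaves the course and the cost of this step open. Where does the transition state lie? 30% of the stretch of the path in which the bonds change lies before the transition state. Now look at the atom pairs N5-C6 and N8-C4: 30% into the stretch of the path in which the bonds change, the electronic energy at B3LYP-D3(BJ)/def2-SVP in the gas phase stands at 19.5 kcal/mol above the complex of the two partners; N5-C6 is 2.27 Å long (bond order 0.23), N8-C4 is 2.11 Å long (0.34).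

How high is the barrier? The calculation finds a barrier above the complex of the two partners, in electronic energy at B3LYP-D3(BJ)/def2-SVP in the gas phase that comes to 19.5 kcal/mol. Beside it stands a barrier above the complex of the two partners, in electronic energy at ωB97M-V/def2-TZVP//B3LYP-D3(BJ)/def2-SVP in the gas phase that comes to 24.4 kcal/mol.

How far have the two new bonds come at the transition state, taken as a pair? The two forming bonds have made 23% of their change in bond order at the transition state, on average: by that measure (under 40% early, over 60% late) it is early; where it lies on the way, in per cent of the stretch, is another measure. The path runs in one stage.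

Then look again at N5-C6 and N8-C4: 98% into the stretch of the path in which the bonds change, the electronic energy at B3LYP-D3(BJ)/def2-SVP in the gas phase stands at 46.2 kcal/mol below the complex of the two partners; N5-C6 is 1.52 Å long (bond order 1.08), N8-C4 is 1.39 Å long (1.24). The point at 98% of that stretch is not the path's end: its energy stands 15.0 kcal/mol above the minimum at the product end of the path. The step has a reaction energy between the minima at the two ends of the path, in electronic energy at B3LYP-D3(BJ)/def2-SVP in the gas phase that comes to -61.2 kcal/mol.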